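The question: in the step `[N:9](C)([C@]12CCN([C@@H]([C@H](c3ccccc3)C2)[C@H](c2ccccc2)C1)C(=O)CN1CCCCC1)C.[Cl:8][CH2:7]C(=O)NC>>N1(CC[C@]2([N+:9](C)(C)[CH2:7]C(NC)=O)C[C@H]([C@H]1[C@@H](C2)c1ccccc1)c1ccccc1)C(=O)CN1CCCCC1.[Cl-:8]`, which bonds change, what does the transition state look like, and how high does the barrier lie?

In the substrate, N9 carries two methyl groups, and its third bond goes to a bridgehead carbon of the bicyclic framework. That carbon bears no hydrogen: its other three bonds all go to ring carbons. The framework also holds two phenyl groups and a ring amide nitrogen, whose acyl group ends in a piperidine ring. In the chloroacetamide, C7 is a methylene carbon whose two neighbours besides hydrogen are Cl8 and the carbonyl carbon of an amide, and the nitrogen of that amide bears a methyl group. In the products, N9 has four bonds to carbon and a formal positive charge, and Cl8 is a chloride anion. So one bond forms, N9-C7, and one breaks, C7-Cl8.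

As drawn, the step is an SN2 attack on an alkyl halide by a tertiary amine.

How long are the forming and the breaking bond at the saddle point? The calculation yields N9-C7 at 2.01 Å and C7-Cl8 at 2.36 Å at the saddle point. Beside these stand C7-Cl8 at 1.79 Å at the start of the path and N9-C7 at 1.52 Å at the end of the path.

Here, GFN2-xTB provided the Wiberg bond orders and the charges. What are the bond orders of the two bonds? The computed values are an N9-C7 bond order of 0.39 in the transition state and a C7-Cl8 bond order of 0.46.

What angle do the three reacting atoms make? The optimised structure shows an angle N9-C7-Cl8 of 167° in the transition state.

Which partner gives electrons? In the calculation, the substrate has given up charge at the transition state, and the chloroacetamide has taken up charge at the transition state.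

How high is the barrier?

A neural network potential named OrbMol v2 yielded geometries and energies. Throughout, energies are gas-phase free energy (1 atm, 298 K, Grimme's treatment of low modes), measured from the complex of both partners, if nothing else is said. This step has a barrier that comes to 34.5 kcal/mol. The path started from one initial conformer. The potential approximates ωB97M-V/def2-TZVPD.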